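At the reactant end of the path stand two separate molecules, and the reaction as drawn runs `[N-:5]=[N+:3]=[O:8].c1ccc(C[C:1]#[CH:4])nc1>>c1ccc(C[c:1]2[n:5][n:3][o:8][cH:4]2)nc1`. On the left, three atoms stand in a chain, with N3 in the middle, a double bond from N3 to N5 and a double bond from N3 to O8. In the other molecule, C1 and C4 are joined by a triple bond. C4 carries a hydrogen atom, and C1 carries a methylene group that leads on to a ring. This ring is six-membered and holds one nitrogen atom, and none of its atoms bears a label. As drawn, from left to right, this step is a 1,3-dipolar cycloaddition of nitrous oxide to an alkyne.

The right-hand side of the drawing shows what has to happen to those atoms. Two bonds form: O8-C4 joins the oxygen end of the chain to the alkyne carbon with the hydrogen atom, and N5-C1 joins the nitrogen end to the carbon with the methylene group. The product has a new ring made of C1, N5, N3, O8 and C4, and the bonds O8-N3, N3-N5 and C4-C1 all lie inside it.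

To follow these atoms along the path, two conventions are needed. Unless something else is named, an energy here is an electronic energy at B3LYP-D3(BJ)/def2-SVP in the gas phase and a barrier is counted from the complex of the two partners. The bond orders are of Wiberg's kind, in the IAO basis. The part of the path to watch is the stretch in which the bonds change. Where on that stretch does the transition state lie? The transition state lies at 34% of the stretch of the path in which the bonds change.

What do the two forming bonds look like at that place? For O8-C4 and N5-C1, the point at 34% of the stretch of the path in which the bonds change has an electronic energy at B3LYP-D3(BJ)/def2-SVP in the gas phase of 28.8 kcal/mol above the complex of the two partners, with 2.10 Å for O8-C4 (bond order 0.30), 2.04 Å for N5-C1 (0.37).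

How high is the climb to the transition state? The climb comes out as a barrier of 28.8 kcal/mol above the complex of the two partners, in electronic energy at B3LYP-D3(BJ)/def2-SVP in the gas phase. Beside it stands a barrier of 32.8 kcal/mol above the complex of the two partners, in electronic energy at ωB97M-V/def2-TZVP//B3LYP-D3(BJ)/def2-SVP in the gas phase.

Does the transition state stand early or late? At the transition state the two forming bonds stand, on average, at 28% of their change in bond order; under 40% counts as early and over 60% as late, so it is early; the per cent of the stretch measures something else, the place on the way. Along the path the bonds change in one stage.

What has become of O8-C4 and N5-C1 on the far side of the transition state? Once more for O8-C4 and N5-C1, the point at 77% of the stretch of the path in which the bonds change has an electronic energy at B3LYP-D3(BJ)/def2-SVP in the gas phase of 5.0 kcal/mol below the complex of the two partners, with 1.65 Å for O8-C4 (bond order 0.86), 1.59 Å for N5-C1 (0.97). From the point at 77% of that stretch the energy has 36.0 kcal/mol yet to fall to the minimum at the product end of the path. The calculation arrives at a reaction energy of -41.0 kcal/mol between the minima at the two ends of the path, in electronic energy at B3LYP-D3(BJ)/def2-SVP in the gas phase.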